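`CCC(=O)[N-:3][N+:8](C)=[CH2:9].Br[C:5]#[CH:7]`

A propanoyl group sits on the negatively charged nitrogen N3 and a methyl group on the positively charged nitrogen N8 in the reaction `CCC(=O)[N-:3][N+:8](C)=[CH2:9].Br[C:5]#[CH:7]>>CCC(=O)[N:3]1[N:8](C)[CH2:9][CH:7]=[C:5]1Br`. The step drawn here, read from left to right, is a 1,3-dipolar cycloaddition of an azomethine imine to an alkyne.

The azomethine imine is an open chain of three reacting atoms, N3, N8 and C9. N3 carries the carbonyl carbon of the propanoyl group and a formal negative charge. Its neighbour N8 carries the methyl group and a formal positive charge, and C9 is a methylene end joined to N8 by a double bond. The two formal charges stand on neighbouring nitrogen atoms, and the molecule as a whole is neutral. Its partner is bromoacetylene, an open alkyne of two carbon atoms with two different ends: C5 bears the bromine atom, C7 bears one hydrogen atom, and C7-C5 is the triple bond. Neither reactant contains a ring.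

Two bonds form. C9-C7 joins the methylene end to the hydrogen-bearing alkyne carbon, and N3-C5 joins the acylated nitrogen to the bromine-bearing alkyne carbon. C9-N8 drops to a single bond. C7-C5, a triple bond in the alkyne, is a double bond in the product. The propanoyl group, the methyl group and the bromine atom are attached to reacting atoms, and none of the bonds that attach them changes. New in the product is a five-membered ring of N3, N8, C9, C7 and C5, in which both nitrogen atoms are neutral, C9 is a ring methylene, and the ring double bond carries bromine on C5 and hydrogen on C7.

B3LYP-D3(BJ)/def2-SVP for energies, geometries and harmonic frequencies alike, ideal gases at 298.15 K and 1 atm each; in this class two molecules meet at the saddle point, and barriers count from the separated molecules. A Gibbs free energy of activation adds to the electronic barrier the changes in zero-point energy, thermal enthalpy and, times minus the temperature, entropy. This reaction's barrier: 6.5 kcal/mol in electronic energy, 19.3 kcal/mol in free energy; the correction is +12.8 kcal/mol. By itself the entropy term is +12.5 kcal/mol: two molecules that moved freely are one unit at the saddle point, and that motion is now vibration. 54 reactions counted for the class: a median correction of +13.2 kcal/mol, four in five between +11.7 kcal/mol and +15.0 kcal/mol; here it lies inside that range. A margin of 1.8 kcal/mol around the electronic barrier plus 13.2 kcal/mol took in at least four in five of these reactions: keep it for a further reaction. Here: 19.7 kcal/mol by the sum, 19.3 kcal/mol by the calculation: 0.4 kcal/mol apart, inside the margin.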